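`COC(=O)[c:1]1[n:6][n:9][cH:3][n:2][n:4]1.CS[C:10]#[CH:11]`

A methyl ester group sits on C1 and a hydrogen on C3 of the azine, while a methylthio group sits on C10 and a hydrogen on C11 of the alkyne, in `COC(=O)[c:1]1[n:6][n:9][cH:3][n:2][n:4]1.CS[C:10]#[CH:11]>>COC(=O)[C@@:1]12[N:6]=[N:9][C@@H:3]([N:2]=[N:4]1)[CH:11]=[C:10]2SC`. As drawn, from left to right, this step is a Diels-Alder reaction of an azine with an alkyne. The azine is a tetrazine, a six-membered ring of four nitrogens and two carbons. In this ring, C1 lies between N4 and N6, C3 lies between N2 and N9, and the two carbons stand opposite each other. The alkyne is terminal, with C11 at its open end and sulfur on C10. Two bonds form: C1-C10 joins the ester-bearing carbon to the sulfur-bearing carbon, and C3-C11 joins the two carbons that carry hydrogen. C1 and C3 each change from three neighbours to four. C1-N4, C1-N6, N2-C3 and N9-C3 drop to single bonds, while N4-N2 and N6-N9 rise to double bonds. The triple bond C10-C11 drops to a double bond. In the product, C1 and C3 are bridgeheads linked by three bridges of two atoms each: N6 and N9, N4 and N2, C10 and C11. One level serves throughout, B3LYP-D3(BJ)/def2-SVP, and the energies are electronic; every barrier is taken from the separated molecules; the geometries are those optimised in the gas phase, and a solvent model enters by single-point energies on them. This step's barrier is 6.4 kcal/mol in a conductor-like polarizable continuum model of acetonitrile and 7.9 kcal/mol in the SMD (solvation model based on density) continuum model of acetonitrile, and the shift is +1.5 kcal/mol. Across the 57 steps counted in this class, eight of ten shifts lie from +1.4 kcal/mol to +2.5 kcal/mol, around a median of +2.0 kcal/mol; this step is one of the counted; it lies within that span. Should a further step of the class come up, the estimate of the barrier in the SMD model of acetonitrile is the value in the conductor-like model of acetonitrile plus 2.0 kcal/mol; the margin that goes with the estimate is 0.6 kcal/mol (so far does the span reach from its median); no error of a continuum model is in that margin, only the spread of the shift. On the present step 6.4 kcal/mol plus 2.0 kcal/mol comes out at 8.4 kcal/mol; computed in the SMD model of acetonitrile, the barrier is 7.9 kcal/mol; the gap, 0.5 kcal/mol, lies inside the margin; with nothing added the gap would be 1.5 kcal/mol. On the same geometries the more reliable ωB97M-V/def2-TZVP puts this step's gas-phase barrier 8.0 kcal/mol higher than B3LYP-D3(BJ)/def2-SVP does.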